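`C/[N+:6]([CH2-:1])=[CH:4]\[C:9](C)=O.C[C:7]#[C:5]CC#N`

C4-C5 and C1-C7 are the two bonds to be made in `C/[N+:6]([CH2-:1])=[CH:4]\[C:9](C)=O.C[C:7]#[C:5]CC#N>>C[N:6]1[CH2:1][C:7](C)=[C:5](CC#N)[C@@H:4]1[C:9](C)=O`, and the drawing shows none that breaks. The step drawn here, read from left to right, is a 1,3-dipolar cycloaddition of an azomethine ylide to an alkyne. The ylide `[CH2-:1]/[N+:6](C)=[CH:4]/[C:9](C)=O` is built on a chain of three atoms: C1, N6 and C4. C1 is a methylene end with the formal negative charge. N6 holds the formal positive charge, carries a methyl group and is double-bonded to C4. C4 bears one hydrogen and an acetyl group, whose carbonyl carbon is C9. The alkyne `C[C:7]#[C:5]CC#N` has its triple bond between C5 and C7, and neither of these carbons bears a hydrogen. C7 carries a methyl group, and C5 a cyanomethyl group, a methylene linked to the cyano group. The product `C[C:9](=O)[C@H:4]1[C:5](CC#N)=[C:7](C)[CH2:1][N:6]1C` has a new five-membered ring of N6, C1, C7, C5 and C4. In that ring C5-C7 is a double bond, N6-C4 is a single bond, the formal charges are gone, and C4 is a stereocentre. Both barriers are electronic energies in the gas phase, counted from the separated molecules, on geometries from B3LYP-D3(BJ)/def2-SVP. The barrier of this step: 12.3 kcal/mol at B3LYP/def2-SVP; 2.0 kcal/mol at B3LYP-D3(BJ)/def2-SVP; the move, -10.3 kcal/mol. Computed alike, 209 steps of its class show a median move of -8.3 kcal/mol; eight of ten moves range from -10.0 kcal/mol to -6.9 kcal/mol: this step lies under the lower end of that span. Take what B3LYP/def2-SVP gives for the barrier of a next step computed alike, add the class's median, and the result estimates the B3LYP-D3(BJ)/def2-SVP barrier within an allowance of 1.7 kcal/mol: for eight of ten or more of the counted steps the allowance was enough. Taken as it is, this step's barrier at B3LYP/def2-SVP misses the one at B3LYP-D3(BJ)/def2-SVP by 10.3 kcal/mol; after the median is added the sum, 4.0 kcal/mol, stands 2.0 kcal/mol away, outside the allowance. The 209 steps counted include this step.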